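`Brc1ccc(-c2ccc[c:8]([N:1]=[N+:6]=[N-:9])[n:7]2)cc1`

Start with the ring nitrogen N7 of the pyridine and with what stands on either side of it. On one side lies C8, and C8 carries the azide group, attached through N1. That chain runs from N1 through N6 in the middle to N9 at its free end. On the other side of N7 lies the ring carbon that carries the bromophenyl group, with the bromine opposite the link between the two rings. N7 itself bears no substituent and has just its two ring neighbours. C8 bears no hydrogen, and the three remaining carbons of the pyridine ring each carry one hydrogen and stand outside the bond changes. As drawn, N6 has a formal plus charge and N9 a formal minus charge.

The reaction as drawn is `Brc1ccc(-c2ccc[c:8]([N:1]=[N+:6]=[N-:9])[n:7]2)cc1>>Brc1ccc(-c2ccc[c:8]3[n:1][n:6][n:9][n:7]23)cc1`. The step drawn here, read from left to right, is an azide-tetrazole ring closure.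

Put the two structures side by side and the bookkeeping is short. The end nitrogen N9 of the azide group bonds to the ring nitrogen N7. N7-N9 is the new bond, and it is the one bond that forms. It closes a ring: C8, N1, N6, N9 and N7 make up a five-membered ring in the product, and that ring shares the edge between C8 and N7 with the six-membered ring of the old pyridine. No bond breaks in the drawing and no atom leaves, so reactant and product are isomers. The reactant has two rings joined by a single bond; the product has three rings.

The azide chain stays attached throughout. C8-N1 links the azide group to the pyridine in the reactant, and in the product it is a bond of the new ring. N6-N9 is drawn as a double bond in the azide group, and in the product it too is a bond of the new ring. The formal charges on N6 and N9 are gone from the product as drawn. The bromophenyl group stays on its carbon, and that carbon remains bonded to N7, one end of the new bond.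

At B3LYP-D3(BJ)/def2-SVP in the gas phase: electronic energies, counted from the minimum at the reactant end of the path; a bond's progress is the share made of its change in Wiberg bond order between the path's two ends. The barrier comes to 20.8 kcal/mol, the reaction energy to +3.3 kcal/mol. The saddle point in numbers: N7-N9 1.97 Å (bond order 0.47). There the forming bond has come 39% of its way; in its class, 382 steps computed alike, the median is 36% and eight of ten lie between 23% and 39%: this step lies at the upper edge of that span, within a point of its end. Halved at the median of their reaction energies, +0.9 kcal/mol, these steps show a median of 25% at the saddle points of the half with the lower reaction energies and of 38% in the other half: in this class the bonds have come less far at the saddle points of the steps with the lower reaction energies; this step is of the half with the higher reaction energies. Taken class by class, 87 classes computed alike: the classes' saddle points lie at a median of 27% in the third with the most downhill median reaction energies (-107.9 kcal/mol to -31.5 kcal/mol), 39% in the middle third, 51% in the third at the uphill end (-9.5 kcal/mol to +39.7 kcal/mol); this step's class, at +0.9 kcal/mol, belongs to the last third; for related steps textbooks know this direction, the more downhill the earlier the saddle point, as the Hammond postulate. A next step of this step's class has 13 points to allow for around the class's median: eight of ten or more of its steps keep within that; less far the lower that next step's reaction energy. With the geometries unchanged, a better level, ωB97M-V/def2-TZVP, gives this step a reaction energy of -2.6 kcal/mol. In electronic energy the step is therefore downhill, not uphill. At ωB97M-V/def2-TZVP the median reaction energy for this step's class would be about -5 kcal/mol in place of +0.9 kcal/mol, so over half of the steps counted for it are downhill, not uphill.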